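`N(S(=O)(c1ccccc1)=O)c1ccc2c([C:5]([CH:2]3[CH2:8][CH2:4][NH:7][CH2:3][CH2:1]3)=CCO2)c1`

I begin with the ring that moves: C1-C3-N7-C4-C8-C2. Here is the whole molecule. `N(S(=O)(c1ccccc1)=O)c1ccc2c([C:5]([CH:2]3[CH2:8][CH2:4][NH:7][CH2:3][CH2:1]3)=CCO2)c1` N7 carries H7. C2 carries C5, and C5 belongs to an oxygen ring fused to a benzene ring. A double bond leaves C5 inside that oxygen ring. A sulfonamide arm with a phenyl group sits on the benzene ring, far from N7. I keep my eye on the saturated ring alone. No bond forms or breaks: this is a piperidine ring moving out of its chair. H7 on N7 is axial and C5 on C2 is equatorial in the starting chair. Both geometries and energies stem from OrbMol v2 (a neural network potential). A chair stands at the start and a twist-boat at the end.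

The forecaster began from the cost of distorting a cyclohexane chair, with a half-chair-like crest at the top and the twist-boat about halfway up. Putting N7 in place of a carbon looked like a slight saving, since torsions about carbon-nitrogen bonds are softer and N7 carries only H7, which removes some eclipsing at the crest. H7 starting axial seemed slightly unfavourable for a secondary amine in the gas phase, and N7 could relax its pyramid along the way, so both answers were trimmed a little. C5 was judged comfortable on C2, able to keep pointing outward in the twist-boat, with only a little crowding against the ring hydrogens and the nearby aromatic peri hydrogen. The sulfonamide arm was set aside as a remote spectator. The forecaster committed to a barrier a little under the cyclohexane cost and a twist-boat about halfway up it.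

Now I turn to the calculation. The potential was fitted to ωB97M-V with def2-TZVPD. I read the ring first. In the chair the total pucker of the ring is 0.55 Å, at the saddle point 0.60 Å, in the twist-boat 0.81 Å. Then I look at N7. The total of the bond angles around N7 moves from about 330° through 350° at the transition state to about 335°. Now the energies. The scale is gas-phase electronic energy, from the starting minimum. The ring climbs a barrier of 11.1 kcal/mol. The barrier comes from one initial conformer. The guess for the barrier, 9.8 kcal/mol, ended up 1.3 kcal/mol too low. I move on to the twist-boat. The end lies 5.4 kcal/mol above the start. From there I read 5.7 kcal/mol for the reverse step. For end minus start the guess came to 5.2 kcal/mol, 0.2 kcal/mol too low. I stop the path here. The step ends before the other chair, which was not computed.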